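`Cl[C:7]1=[CH:2][CH:5]=[CH:10][CH2:13][CH2:12]1.[CH:4]#[CH:11]`

Let us start with what is on the board. We have a six-membered carbon ring that carries one chlorine. The chlorine sits on C7, and C7 is double-bonded to C2. Next along the ring, C5 is double-bonded to C10. That leaves two saturated ring carbons, C13 and C12, bonded to each other. C12 is the neighbour of C7, so the chlorine stands one atom away from a saturated carbon; C13 is the neighbour of C10. The other molecule is small: C4 triple-bonded to C11, with one hydrogen on each carbon. Written out, the step is `Cl[C:7]1=[CH:2][CH:5]=[CH:10][CH2:13][CH2:12]1.[CH:4]#[CH:11]>>Cl[c:7]1[cH:2][cH:5][cH:10][cH:13][cH:12]1.[CH2:4]=[CH2:11]`.

The step drawn here, read from left to right, is a transfer of two hydrogens from a cyclohexadiene to an alkyne, drawn as one step.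

The hydrogens to watch are H13 on C13 and H12 on C12. H13 goes to C4 and H12 goes to C11, so they leave neighbouring ring carbons and arrive on the two carbons of one bond. That makes four bonds to keep in view: H13-C4 and H12-C11 form, H13-C13 and C12-H12 break. C4-C11 is a triple bond on the left of the drawing and a double bond on the right. Two things stay open at the board: where the transition state lies, and how the four bonds move relative to one another.

Now we need numbers. Here the level is B3LYP-D3(BJ)/def2-SVP in the gas phase, energies are told in electronic energy and a barrier is measured from the complex of the two partners, save where something else is named. By bond order is meant the Wiberg bond order in the IAO basis, by charge the IAO charge.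

Take the four bonds at H13 and H12: at 6% of the stretch of the path in which the bonds change, the electronic energy at B3LYP-D3(BJ)/def2-SVP in the gas phase is 13.8 kcal/mol above the complex of the two partners, with H13-C4 at 1.89 Å (bond order 0.06), H12-C11 at 1.90 Å (0.05), H13-C13 at 1.10 Å (0.87), C12-H12 at 1.10 Å (0.88).

Where does the transition state lie on this stretch? The transition state lies at 49% of the stretch of the path in which the bonds change. In the calculation, the climb to it comes out as a 26.8 kcal/mol barrier in electronic energy above the complex of the two partners at B3LYP-D3(BJ)/def2-SVP in the gas phase. Beside that stands a 36.1 kcal/mol barrier in electronic energy above the complex of the two partners at ωB97M-V/def2-TZVP//B3LYP-D3(BJ)/def2-SVP in the gas phase.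

How far have the four bonds moved at that saddle point? At the transition state the four forming and breaking bonds stand, on average, at 35% of their change in bond order; under 40% counts as early and over 60% as late, so it is early; the per cent of the stretch measures something else, the place on the way.

Do H13-C4 and H12-C11 change together, or one after the other? Along the path H13-C4 and H12-C11 change together. And the two bonds being lost, H13-C13 and C12-H12? Along the path H13-C13 and C12-H12 change together. The path runs in one stage.

Back to the four bonds at H13 and H12: at 74% of the stretch of the path in which the bonds change, the electronic energy at B3LYP-D3(BJ)/def2-SVP in the gas phase is 5.9 kcal/mol below the complex of the two partners, with H13-C4 at 1.12 Å (bond order 0.81), H12-C11 at 1.13 Å (0.81), H13-C13 at 1.65 Å (0.13), C12-H12 at 1.63 Å (0.14). The path goes on beyond the point at 74% of that stretch: the energy there is still 47.7 kcal/mol above the minimum at the product end of the path. The calculation gives a -53.6 kcal/mol reaction energy in electronic energy between the minima at the two ends of the path at B3LYP-D3(BJ)/def2-SVP in the gas phase.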